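I start with the drawing: `C[C:6](=[O:8])[CH-:5][N+:3]#[C:2]C1CCC1>>C[c:6]1[o:8][c:2](C2CCC2)[n:3][cH:5]1`. C2 carries a cyclobutyl group and is triply bonded to N3. N3 has the formal positive charge and is joined to C5. C5 has one hydrogen and the formal negative charge. Next along the chain comes C6, which carries a methyl group and is double-bonded to O8.

The step drawn here, read from left to right, is a ring closure of a C-acyl nitrile ylide to an oxazole.

Now the bookkeeping. The product has a five-membered ring. C2-O8 is the new bond, and it closes that ring. No bond breaks. C2-N3, C5-C6 and C6-O8 remain as links, and the drawing leaves their orders at the saddle point open. So I have my questions. How close are O8 and C2 at the saddle point? How far has the new bond come? What do the three neighbouring bonds look like there? Does charge shift at the two ends of the new bond? How high is the barrier, and where does the step end?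

I take the geometry. The saddle point is real, with a single imaginary frequency of 115i cm-1. The optimised structure has a C2-O8 distance of 2.55 Å at the transition state. The closed ring has a C2-O8 distance of 1.36 Å at the product end of the path.

Now the bonds, and I need my terms for them: charges are IAO charges and bond orders are Wiberg bond orders in the IAO basis, at B3LYP-D3(BJ)/def2-SVP. C2-O8 stands at 9% of its change in bond order at the transition state. I read a bond order of 0.16 for C2-O8. The three neighbours show a bond order of 1.21 for C5-C6, a bond order of 2.21 for C2-N3 and a bond order of 1.64 for C6-O8.

Next the charges. I compare each atom with itself along the path. At the carbon end I find C2 with a charge of 0.07 e at the reactant end of the path and C2 with a charge of 0.15 e at the transition state. At the oxygen end I find O8 with a charge of -0.47 e at the reactant end of the path and O8 with a charge of -0.49 e at the transition state.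

I can place the saddle point now: this is an early transition state.

Now the energy. Energies are given in electronic energy at B3LYP-D3(BJ)/def2-TZVP//B3LYP-D3(BJ)/def2-SVP in the gas phase, unless something else is named, and a barrier is counted from the minimum at the reactant end of the path. For the ring closure I get a barrier in electronic energy above the minimum at the reactant end of the path at B3LYP-D3(BJ)/def2-TZVP//B3LYP-D3(BJ)/def2-SVP in the gas phase that comes to 1.7 kcal/mol. Where does the step end? The closed ring comes with a reaction energy of -37.8 kcal/mol in electronic energy between the minima at the two ends of the path at B3LYP-D3(BJ)/def2-TZVP//B3LYP-D3(BJ)/def2-SVP in the gas phase. B3LYP-D3(BJ)/def2-TZVP puts this step's reaction energy too high: on the same geometries ωB97M-V/def2-TZVP gives -48.4 kcal/mol.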